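The reactant `COCc1cc[n:2][c:5]([N:7]=[N+:3]=[N-:4])c1` bears an azide group on C5, and C5 stands directly next to the ring nitrogen N2. The azide runs outward from C5 through N7 and N3 to its end atom N4. A methoxymethyl group sits on the ring carbon opposite N2, bonded to neither reacting atom. With its reacting atoms labelled, the step is `COCc1cc[n:2][c:5]([N:7]=[N+:3]=[N-:4])c1>>COCc1cc[n:2]2[c:5](c1)[n:7][n:3][n:4]2`.

As drawn, from left to right, this step is an azide-tetrazole ring closure.

The bond N2-N4 forms, and this ties the end of the azide back onto the ring nitrogen. The product `COCc1ccn2nnnc2c1` holds a five-membered ring fused to the six-membered one. How high is the climb, and where does the step end?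

The forecaster pictured the azide bending until N4 swung toward N2. It judged that C5 kept the azide close to N2 and that the distance to cover would be short. The forecaster reasoned that the bending and a partial disturbance of the ring would be the main cost. It assumed that the methoxymethyl group would hardly alter N2 or the azide. The forecaster expected the closed form to lie below the open azide because a new bond would form and the new ring would gain stabilisation of its own. It reasoned that the stabilisation lost from the azide would offset part of this gain.

Throughout, barriers are counted from the reactant at its lowest located minimum; unless something else is named they are given in electronic energy, in the gas phase, at ωB97M-V/def2-TZVP//B3LYP-D3(BJ)/def2-SVP. The calculation finds a barrier in electronic energy above the reactant at its lowest located minimum at ωB97M-V/def2-TZVP//B3LYP-D3(BJ)/def2-SVP in the gas phase that comes to 19.9 kcal/mol. As to the height of the climb, the blind forecast of 22.0 kcal/mol for the barrier in electronic energy above the reactant at its lowest located minimum at ωB97M-V/def2-TZVP//B3LYP-D3(BJ)/def2-SVP in the gas phase came out 2.1 kcal/mol too high.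

The same saddle point can be quoted in other kinds of energy. Zero-point energy enters first, giving a barrier in electronic energy with zero-point energy above the reactant at its lowest located minimum at ωB97M-V/def2-TZVP//B3LYP-D3(BJ)/def2-SVP in the gas phase that comes to 19.3 kcal/mol. Enthalpy comes next, with a barrier in enthalpy above the reactant at its lowest located minimum at ωB97M-V/def2-TZVP//B3LYP-D3(BJ)/def2-SVP in the gas phase that comes to 18.7 kcal/mol. The harmonic treatment of free energy yields a barrier in free energy (harmonic, 1 atm) above the reactant at its lowest located minimum at ωB97M-V/def2-TZVP//B3LYP-D3(BJ)/def2-SVP in the gas phase that comes to 20.2 kcal/mol.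

The treatment of low modes after Grimme gives each vibration an entropy between that of a harmonic oscillator and that of a free rotor, the softer vibrations lying closer to the rotor, while zero-point energy and enthalpy stay harmonic. This treatment yields a barrier in free energy (low modes after Grimme, 1 atm) above the reactant at its lowest located minimum at ωB97M-V/def2-TZVP//B3LYP-D3(BJ)/def2-SVP in the gas phase that comes to 20.0 kcal/mol. The other standard state comes with a barrier in free energy (harmonic, 1 M) above the reactant at its lowest located minimum at ωB97M-V/def2-TZVP//B3LYP-D3(BJ)/def2-SVP in the gas phase that comes to 20.2 kcal/mol. Its counterpart after Grimme is a barrier in free energy (low modes after Grimme, 1 M) above the reactant at its lowest located minimum at ωB97M-V/def2-TZVP//B3LYP-D3(BJ)/def2-SVP in the gas phase that comes to 20.0 kcal/mol.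

The comparison of levels uses the same structures throughout. With the saddle point and the minima on both sides kept as optimised at B3LYP-D3(BJ)/def2-SVP, the barrier in electronic energy above the reactant at its lowest located minimum in the gas phase comes to 20.3 kcal/mol at B3LYP-D3(BJ)/def2-SVP, 20.2 kcal/mol at B3LYP-D3(BJ)/def2-TZVP, 21.0 kcal/mol at M06-2X/6-31G(d) and 19.9 kcal/mol at ωB97M-V/def2-TZVP. Against the level of the geometry, going from B3LYP-D3(BJ)/def2-SVP to B3LYP-D3(BJ)/def2-TZVP//B3LYP-D3(BJ)/def2-SVP, in electronic energy in the gas phase, moves the barrier, counted from the reactant at its lowest located minimum, by 0.1 kcal/mol, which counts as about the same. In the same comparison, going from B3LYP-D3(BJ)/def2-SVP to M06-2X/6-31G(d)//B3LYP-D3(BJ)/def2-SVP, in electronic energy in the gas phase, moves the barrier, counted from the reactant at its lowest located minimum, by 0.7 kcal/mol, which counts as about the same.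

There remains the end of the step. The path closes with a reaction energy in electronic energy between the minima at the two ends of the path at B3LYP-D3(BJ)/def2-SVP in the gas phase that comes to 0.9 kcal/mol. Its two minima also show a reaction energy in electronic energy between the minima at the two ends of the path at ωB97M-V/def2-TZVP//B3LYP-D3(BJ)/def2-SVP in the gas phase that comes to -4.8 kcal/mol. The separate molecules have a reaction energy in electronic energy between the separate, relaxed molecules of the two sides at ωB97M-V/def2-TZVP//B3LYP-D3(BJ)/def2-SVP in the gas phase that comes to -4.8 kcal/mol. The blind forecast of -6.0 kcal/mol for the reaction energy in electronic energy between the separate, relaxed molecules of the two sides at ωB97M-V/def2-TZVP//B3LYP-D3(BJ)/def2-SVP in the gas phase came out 1.2 kcal/mol too low, which counts as a hit.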